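In `C1[CH:1]=[CH:9][CH:4]=[CH:2]1.COC(=O)[C:8]#[C:5]C(F)(F)F>>COC(=O)[C:8]1=[C:5](C(F)(F)F)[C@@H:2]2C[C@H:1]1[CH:9]=[CH:4]2` the bonds to be made are C1-C8 and C2-C5, and none has to be broken outright. The step drawn here, read from left to right, is a Diels-Alder reaction with an alkyne as the dienophile. Turning an acyl group about its bond to the alkyne carbon can give more than one saddle point, and only one of them is given here, so its barrier is not shown to be the lowest; in a check of twelve reactions of ester and ketone alkynes (b3lyp-d3bj with def2-svp, three starts each, one group turned) two or three were found, the next about as high as the lowest on ten. The diene is cyclopentadiene, `[CH:9]1=[CH:1]C[CH:2]=[CH:4]1`, a five-membered carbon ring whose two double bonds are C1-C9 and C4-C2. Its two ends, C1 and C2, each carry one hydrogen and are linked to each other through the methylene carbon of the ring as well as through C9 and C4. The dienophile is `COC(=O)[C:8]#[C:5]C(F)(F)F`, with a triple bond between C8 and C5 and no hydrogen on either atom. C8 bears the methyl ester group and C5 bears the trifluoromethyl group, and the two alkyne ends are therefore different: C1 meets the carbon with the ester group and C2 the carbon with the trifluoromethyl group. C1-C9 drops to a single bond, and C4-C2 drops to a single bond. C9-C4, single in the diene, rises to a double bond, and C8-C5 is a double bond in the product. The product `COC(=O)[C:8]1=[C:5](C(F)(F)F)[C@H:2]2[CH:4]=[CH:9][C@@H:1]1C2` holds a new six-membered carbon ring made up of C1, C8, C5, C2, C4 and C9, bridged across C1 and C2 by the methylene carbon. C1 and C2 are now bridgehead carbons, each bearing one hydrogen.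

The geometries come from B3LYP-D3(BJ)/def2-SVP; the barriers, electronic energies in the gas phase, count from the separated molecules. From B3LYP-D3(BJ)/def2-SVP to B3LYP-D3(BJ)/def2-TZVP this step's barrier goes from 3.5 kcal/mol to 7.0 kcal/mol: by +3.5 kcal/mol. For that change the class's median is +2.9 kcal/mol over 377 steps computed alike; eight of ten lie between +2.1 kcal/mol and +4.0 kcal/mol; this step lies inside that span. The class's median added to the barrier at B3LYP-D3(BJ)/def2-SVP estimates the barrier at B3LYP-D3(BJ)/def2-TZVP for a next step computed alike, 1.1 kcal/mol being the allowance: it held in eight of ten or more of these steps. With nothing added this step's barriers at B3LYP-D3(BJ)/def2-SVP and at B3LYP-D3(BJ)/def2-TZVP lie 3.5 kcal/mol apart; the median puts the sum at 6.4 kcal/mol, a distance of 0.6 kcal/mol: within the allowance. This step is not among the 377 steps counted.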